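`O=[C:7]=[C:4](Cl)Cl.CC(C)(c1ccoc1)[C:5]#[CH:9]`

Bonds to make in this step: C4-C9 and C7-C5, and the whole thing drawn with its labels is `O=[C:7]=[C:4](Cl)Cl.CC(C)(c1ccoc1)[C:5]#[CH:9]>>CC(C)(c1ccoc1)[C:5]1=[CH:9][C:4](Cl)(Cl)[C:7]1=O`. The step drawn here, read from left to right, is a [2+2] cycloaddition of a ketene with an alkyne to a cyclobutenone.

Left side, molecule one: `O=[C:7]=[C:4](Cl)Cl`, dichloroketene. C7 is its central carbon, with two neighbours, the oxygen and C4, and a double bond to each. C4 carries both chlorines. Molecule two is `[CH:9]#[C:5]C(C)(C)c1ccoc1`, a terminal alkyne. C9 is the end carbon and bears the one alkyne hydrogen. C5 is the inner alkyne carbon, and its substituent is a saturated carbon with two methyl groups and a furan ring on it. The furan is attached through a ring carbon that has no bond to the ring oxygen.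

Right side: one molecule, `CC(C)([C:5]1=[CH:9][C:4](Cl)(Cl)[C:7]1=O)c1ccoc1`, with a carbon ring of four members that holds a ketone. C4-C9 is a new bond, joining the chlorine-bearing carbon of the ketene to the end carbon of the alkyne. C7-C5 is the other new bond, joining the central ketene carbon to the inner alkyne carbon. C4-C7, double in the ketene, drops to a single bond. C5-C9, triple in the alkyne, is the double bond of the ring. Nothing is lost outright: both of these changed bonds keep a link between their atoms. In the ring, the carbonyl carbon C7 stands between C4 and C5, and C9, the one ring carbon with a hydrogen, stands between C5 and C4.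

A reaction energy is the difference between the separate, relaxed molecules of the two sides; one set of geometries, optimised at B3LYP-D3(BJ)/def2-SVP, serves both levels; the comparison is of electronic energies in the gas phase. This step's reaction energy is -60.5 kcal/mol at B3LYP-D3(BJ)/def2-SVP and -57.7 kcal/mol at ωB97M-V/def2-TZVP, a shift of +2.8 kcal/mol. In this class, with 108 steps counted, the median shift is +2.4 kcal/mol and eight of ten fall between +0.3 kcal/mol and +3.7 kcal/mol; among those counted, this step lies inside that span. Given a further step of the class, the estimate of the reaction energy at ωB97M-V/def2-TZVP is the value at B3LYP-D3(BJ)/def2-SVP plus 2.4 kcal/mol; 2.1 kcal/mol is the margin, that span's farthest reach from its median; it is the shift's spread that the margin measures: how near either level comes to the true value is another matter; in this class the margin exceeds half of the median shift (2.1 kcal/mol against 2.4 kcal/mol): eight of ten counted steps shift the same way, by anything from +0.3 kcal/mol to +3.7 kcal/mol, so the rule gives the direction rather than the size. On this step: -60.5 kcal/mol plus 2.4 kcal/mol gives -58.1 kcal/mol, where ωB97M-V/def2-TZVP gives -57.7 kcal/mol, a gap of 0.4 kcal/mol, inside the margin; taken over unchanged, the value at B3LYP-D3(BJ)/def2-SVP would lie 2.8 kcal/mol from the one at ωB97M-V/def2-TZVP.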